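`CC(C)/[CH:3]=[S+:7]/[O-:5].C[C:2](C(F)(F)F)=[CH2:4]>>CC(C)[C@@H:3]1[S:7][O:5][C@@:2](C)(C(F)(F)F)[CH2:4]1`

`CC(C)/[CH:3]=[S+:7]/[O-:5].CC[C:2](C)=[CH2:4]>>CC[C@@:2]1(C)[O:5][S:7][C@H:3](C(C)C)[CH2:4]1`

One class holds both reactions shown: taken from left to right as drawn, either one is a 1,3-dipolar cycloaddition of a sulfine (a thiocarbonyl oxide) to an alkene.

The single change between the two structures lies in the alkene: the trifluoromethyl member carries a trifluoromethyl group on C2, and the ethyl member carries an ethyl group there. On the left-hand side of each reaction stand two separate molecules. One is the same sulfine in both members, with an isopropyl group and a hydrogen on C3, a double bond from C3 to S7, a formal positive charge on S7 and a formal negative charge on O5. The other is an alkene with a methylene end at C4 and, at C2, a methyl group and the varied group. On the right-hand side of each reaction stands one molecule, with a ring of five atoms: C3, S7, O5, C2 and C4. C3-C4 forms between the sulfine carbon and the methylene end, and O5-C2 forms between the oxygen and the substituted alkene carbon. C3-S7 drops to a single bond, C4-C2 drops to a single bond, and the two formal charges are gone. The varied group is attached directly to C2, an atom whose bonds change: on the left-hand side C2 is a carbon of the double bond, and on the right-hand side it is the ring carbon bonded to O5.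

The four numbers rest on the structures optimised at B3LYP-D3(BJ)/def2-SVP; gas phase and electronic energy are common to the four reaction energies; a difference of 1.0 kcal/mol or less is too close to call; above that, the lower reaction energy is the more negative or less positive one; for both members the reaction energy is taken between the separate, relaxed molecules of the two sides, right-hand side less left-hand side. For the reaction energy at B3LYP-D3(BJ)/def2-SVP the calculation returns -46.0 kcal/mol for the trifluoromethyl member and -47.0 kcal/mol for the ethyl member: a difference of 1.0 kcal/mol, too close to call. At B3LYP-D3(BJ)/def2-TZVP the reaction energy of the trifluoromethyl member is -27.2 kcal/mol and that of the ethyl member -28.6 kcal/mol; the difference comes to 1.4 kcal/mol, and the lower value belongs to the ethyl member. The difference, the ethyl member's reaction energy less the trifluoromethyl member's, is what a formal exchange would cost or give: the ethyl member's reaction forwards together with the trifluoromethyl member's backwards. Putting B3LYP-D3(BJ)/def2-TZVP in place of B3LYP-D3(BJ)/def2-SVP shifts the trifluoromethyl member's reaction energy by +18.8 kcal/mol and the ethyl member's by +18.4 kcal/mol; the difference reads -1.0 kcal/mol at B3LYP-D3(BJ)/def2-SVP and -1.4 kcal/mol at B3LYP-D3(BJ)/def2-TZVP and so changes by 0.4 kcal/mol. For 480 counted pairs from 376 reactions of the class, the median shift of a reaction energy is 18.3 kcal/mol in size, the median change of a difference 0.6 kcal/mol; eight in ten differences change by 1.5 kcal/mol or less; 374 pairs can be ranked at B3LYP-D3(BJ)/def2-SVP, and at B3LYP-D3(BJ)/def2-TZVP the ranking is unchanged in 329, reversed in 2 and lost, as too close, in 43; this pair is one of the pairs counted for the class. On a further pair from this class, take the difference at B3LYP-D3(BJ)/def2-TZVP to be its value at B3LYP-D3(BJ)/def2-SVP: within 1.5 kcal/mol of that value eight times out of ten; the lower member stays the lower in 329 of 374 pairs that can be ranked; for a single reaction energy the median shift is 18.3 kcal/mol: at least twice a difference's 0.6 kcal/mol; the counts compare one setting with the other and give no verdict on either level. In this pair the difference changes by 0.4 kcal/mol, within the rule's 1.5 kcal/mol; and a ranking is possible at B3LYP-D3(BJ)/def2-TZVP (the ethyl member lower) but not at B3LYP-D3(BJ)/def2-SVP.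

How often such an estimate holds was counted on some computed cases of the class; for further cases it may hold less often.

With the geometries unchanged, a better level, ωB97M-V/def2-TZVP, gives reaction energies of -37.8 kcal/mol for the trifluoromethyl member and -38.7 kcal/mol for the ethyl member.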